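The problem as set concerns `[H]/[N:2]=[CH:6]\N=C.C[C:8](C)([NH2:3])[CH3:4]>>C[C:8](C)=[CH2:4].C=N[CH:6]([NH2:2])[NH2:3]`, in which the amine `C[C:8](C)([CH3:4])[NH2:3]` and the imine partner `[H]/[N:2]=[CH:6]\N=C` give the alkene `[CH2:4]=[C:8](C)C` and the aminal `C=N[CH:6]([NH2:2])[NH2:3]`. How high is the barrier, and what are the four distances N3-C6, H4-N2, C4-H4 and C8-N3 at the transition state? The convention for the answer is as follows. The RGD1 data set gives the saddle point and the energies: electronic energies at B3LYP-D3/TZVP in the gas phase, each side as the set optimised it, each molecule on its own. Ours, on the set's geometries, are the bond orders (Wiberg, IAO basis) and the IAO charges, at B3LYP-D3(BJ)/def2-SVP. The set assigned the saddle point to this reaction with a trained classifier, and it reports no path followed from it at a DFT level.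

The drawn structures fix the bookkeeping. N3-C6 forms and H4-N2 forms, so both nitrogen atoms sit on C6 in the product. C4-H4 breaks and C8-N3 breaks, which frees the amine carbon skeleton. C6-N2 drops to a single bond, and C8-C4 rises to a double bond. The reacting atoms N2, C6, N3, C8, C4 and H4 close a ring of six atoms at the saddle point.

What height would one assign from the structures alone? The forecaster reasoned that an unactivated methyl carbon-hydrogen bond and a carbon-nitrogen single bond at a tertiary carbon must both be given up. It reasoned that C6 should be a poor electrophile, on the mistaken premise that two nitrogens feed density into it, when the doubly bonded N2 in fact draws density away. The forecaster thought that the methyl groups on C8 would steady a developing positive character there, and it expected some relief for the barrier from this. The hydrogen was expected to sit roughly between C4 and N2, somewhat beyond a normal distance to nitrogen. The forecaster pictured N3-C6 as long and only partly made.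

For the height, the data set has a 60.4 kcal/mol barrier above the separate reactants. The blind forecast of 44.0 kcal/mol for the barrier was 16.4 kcal/mol too low. The two sides are separated by a 6.2 kcal/mol reaction energy, and the back reaction faces a reverse barrier above the separate products that comes to 54.2 kcal/mol.

The geometry question comes next, and the optimised saddle point shows lengths of 1.65 Å for N3-C6 and 1.22 Å for H4-N2 and 1.52 Å for C4-H4 and 1.68 Å for C8-N3 at the transition state. On the heavy-atom contact: the forecast of 1.85 Å for N3-C6 was 0.20 Å too long. As for the transferred hydrogen, the forecast of 1.35 Å for H4-N2 was 0.13 Å too long, which counts as a hit.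

How far has each bond changed in this one picture? By bond order, N3-C6 has made 72% of its change in bond order, and C8-N3 has made 28% of its change in bond order. For the hydrogen transfer, H4-N2 has made 57% of its change in bond order, and C4-H4 has made 60% of its change in bond order. On average the four forming and breaking bonds stand at 54% of their change in bond order, and this is a central transition state.

Answer: a barrier of 60.4 kcal/mol above the separate reactants at B3LYP-D3/TZVP; N3-C6 at 1.65 Å and H4-N2 at 1.22 Å and C4-H4 at 1.52 Å and C8-N3 at 1.68 Å at the transition state.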